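We begin with what the forecaster could see: the structures, the bonds that change, the level and the medium. It could see no number of the calculation. Here on the board is what it had, the step as drawn: `C[C@@H:9]([CH2:2][CH:3]=[CH2:5])[C:6](Cl)=[CH2:4]>>C/[CH:9]=[C:6](/Cl)[CH2:4][CH2:5][CH:3]=[CH2:2]`. As drawn, from left to right, this step is a Cope rearrangement.

Let us read the labels slowly. We walk a chain of six carbons: C5, C3, C2, C9, C6, C4. C5-C3 and C6-C4 are the double bonds of the reactant. A methyl group sits on C9 and a chlorine on C6. C2-C9 breaks and C5-C4 forms, and these six reacting atoms make a ring. C3-C2 and C9-C6 rise to a double bond, while C5-C3 and C6-C4 drop to a single bond.

Now we follow the forecaster through the structures. The forecaster pictured the same chain stripped of its substituents. It reasoned that the methyl on C9 and the chlorine on C6 should each take something off the barrier of that bare chain. It thought the methyl should ease the cleavage of C2-C9. It expected C2-C9 and C5-C4 both to be long and partial at the transition state, with C2-C9 somewhat longer than C5-C4 because of the methyl. The forecaster reasoned that the trisubstituted alkene in the product should make the step slightly downhill. It judged that this would pull the transition state only slightly toward the reactant side; it expected a central transition state overall.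

With that on the board, we open the calculation, and we fix its terms for bonds: the charges are IAO charges and the bond orders are of Wiberg's kind, in the IAO basis, at B3LYP-D3(BJ)/def2-SVP. We follow the path out of the reactant. The path has a single stage. The saddle point on it carries a single imaginary frequency of 552i cm-1.

Let us take the lengths one bond at a time. We start at C2-C9, with C2-C9 measuring 1.56 Å at the reactant end of the path. At the saddle point we find C2-C9 measuring 2.05 Å at the transition state. The forecast of 2.08 Å for C2-C9 turned out 0.03 Å too long, which counts as a hit.

The other bond to ask about is C5-C4. In the calculation the product end shows C5-C4 measuring 1.55 Å at the product end of the path. The saddle point has C5-C4 measuring 2.05 Å at the transition state. The forecast of 2.02 Å for C5-C4 turned out 0.03 Å too short, which counts as a hit. C5-C4 at the transition state, 2.05 Å, and C2-C9, 2.05 Å, are about the same. In the imaginary mode, C5-C4 makes up 51% of the stretching of the two forming and breaking bonds in the imaginary mode, and C2-C9 makes up 49% of the stretching of the two forming and breaking bonds in the imaginary mode.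

How does the rest of the ring look at the saddle point? Around C3 we read C3-C2 with a bond order of 1.42 at the transition state and C5-C3 with a bond order of 1.43. Around C6 we read C9-C6 with a bond order of 1.37 and C6-C4 with a bond order of 1.41.

We come back to the two bonds that carry the step, which show C5-C4 with a bond order of 0.49 and C2-C9 with a bond order of 0.49. Set against their two ends, C5-C4 has made 50% of its change in bond order, and C2-C9 has made 50% of its change in bond order. The two forming and breaking bonds have made 50% of their change in bond order on average. The blind forecast that the transition state would be central holds: this is a central transition state.

That leaves the energies, and we write their terms on the board. The level is ωB97M-V/def2-TZVP//B3LYP-D3(BJ)/def2-SVP in the gas phase, the energies are given in electronic energy and a barrier is counted from the reactant at its lowest located minimum, unless something else is named. The two ends of the path come with a reaction energy of -0.1 kcal/mol in electronic energy between the reactant and the product, each at its lowest located minimum at ωB97M-V/def2-TZVP//B3LYP-D3(BJ)/def2-SVP in the gas phase. The climb to the saddle point comes out as a barrier that comes to 36.8 kcal/mol in electronic energy above the reactant at its lowest located minimum at ωB97M-V/def2-TZVP//B3LYP-D3(BJ)/def2-SVP in the gas phase. The blind forecast of 32.0 kcal/mol for the barrier in electronic energy above the reactant at its lowest located minimum at ωB97M-V/def2-TZVP//B3LYP-D3(BJ)/def2-SVP in the gas phase turned out 4.8 kcal/mol too low.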